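Start with the drawings. The furan `C=C/C=C/[c:3]1[cH:1][cH:6][cH:9]o1` carries a butadienyl chain on C3, one of the two ring carbons next to the ring oxygen; the other one is C9. The aldehyde is `O=CCC(F)F` in the difluoromethyl member and `O=CCF` in the fluoro member. The step for the difluoromethyl member, as drawn, is `C=C/C=C/[c:3]1o[cH:9][cH:6][cH:1]1.FC(F)C[CH:7]=[O:5]>>C=C/C=C/[C@:3]12O[C@H:9]([CH:6]=[CH:1]1)[O:5][C@@H:7]2CC(F)F`. Two bonds form, C3-C7 and C9-O5: the carbonyl carbon C7 goes to C3 and the carbonyl oxygen O5 goes to C9. C7-O5 drops to a single bond, C3-C1 and C6-C9 drop to single bonds, and C1-C6 rises to a double bond. C3 and C9 end up as bridgeheads, joined through the ring oxygen, through C1 and C6, and through C7 and O5.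

The one change sits on the carbon attached to C7, next to a reacting atom and on none of them. That methylene carbon carries a difluoromethyl group in one member and a single fluorine in the other.

The forecaster reasoned that electrons would flow from the furan into the carbonyl group. It expected a more electrophilic C7 to give a lower barrier. Two fluorines should withdraw more than one, the forecaster reasoned, through the sigma framework, but that is mistaken here: the single fluorine sits a bond closer to C7 and pulls on it more strongly. The forecaster expected the difluoromethyl member to have the lower barrier, and it thought the relay through the methylene would hold the gap down.

Energies come next. Unless something else is named, an energy here is an electronic energy at ωB97M-V/def2-TZVP on geometries from B3LYP-D3(BJ)/def2-SVP in the gas phase and a barrier is counted from the separated molecules. First the direction. The blind forecast that the difluoromethyl member would have the lower barrier does not hold: the barrier in electronic energy above the separated molecules at ωB97M-V/def2-TZVP//B3LYP-D3(BJ)/def2-SVP in the gas phase for the fluoro member, 22.5 kcal/mol, is lower than that for the difluoromethyl member, 25.7 kcal/mol. The blind forecast of 1.2 kcal/mol for the gap by which the difluoromethyl member would lie below the other, both barriers taken in electronic energy above the separated molecules at ωB97M-V/def2-TZVP//B3LYP-D3(BJ)/def2-SVP in the gas phase, came out 4.4 kcal/mol too large. Across the pair, the barrier in electronic energy above the separated molecules at ωB97M-V/def2-TZVP//B3LYP-D3(BJ)/def2-SVP in the gas phase of the fluoro member lies 3.2 kcal/mol below that of the difluoromethyl member.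

Now the transition state of each member. In each, the reacting atoms form a ring of six atoms, and the shape is endo. The bonds to ask about are C3-C7 and then C9-O5. Bond orders are Wiberg bond orders in the IAO basis, at B3LYP-D3(BJ)/def2-SVP. The two members are about the same in the mean share of their change in bond order that the two forming bonds have made, the share of its change in bond order that C3-C7 has made, the share of its change in bond order that C9-O5 has made and the synchronicity, all at the transition state. The transition state is central in both members.

Then the far end of the step, the bridged products, with `C=C/C=C/[C@]12C=C[C@H](O[C@@H]1CF)O2` for the fluoro member. The reaction energy in electronic energy between the separate, relaxed molecules of the two sides at ωB97M-V/def2-TZVP//B3LYP-D3(BJ)/def2-SVP in the gas phase for the difluoromethyl member, 3.3 kcal/mol, and that for the fluoro member, 2.8 kcal/mol, are about the same.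

One last look at the barriers, on the geometry's own footing. The barrier in electronic energy above the separated molecules at B3LYP-D3(BJ)/def2-SVP in the gas phase for the difluoromethyl member, 25.4 kcal/mol, is higher than that for the fluoro member, 22.7 kcal/mol.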